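The forecaster could see the structures, the bonds that change, the level and the medium, and it could see no number of the calculation. The reaction as drawn is `C[C:8]#[N+:2][S-:9].C[C:5](C)=[CH:1]C=O>>C[C:8]1=[N:2][S:9][C:5](C)(C)[C@H:1]1C=O`. The step drawn here, read from left to right, is a 1,3-dipolar cycloaddition of a nitrile sulfide to an alkene. Partner A is `C[C:8]#[N+:2][S-:9]`, which bears N2, C8 and S9, and partner B is `C[C:5](C)=[CH:1]C=O`, which bears C1 and C5. In partner A, C8 and S9 stand at the two ends of the chain, with N2 between them. In partner B, C1 carries the aldehyde group and C5 carries two methyl groups. Two bonds form: C8-C1 and S9-C5. C1-C5 drops to a single bond, and C8-N2 drops to a double bond. The product holds a five-membered ring.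

The forecaster mistook C1 for the electron-poor end of the alkene, which in this enal is the β carbon C5, and mistook C8 for the nucleophilic end of the dipole, which in a nitrile sulfide is the sulfur, and so judged C1 to be the natural partner for C8. It reasoned that C8-C1 should be the shorter of the two new contacts. It expected S9-C5 to stay long and loosely formed at the saddle point, with two methyl groups on C5 and a large, soft sulfur atom to pair with that carbon. The forecaster thought that a reactive dipole with a weak sulfur end should ease the addition. It expected the aldehyde group to help by lowering the acceptor level of the alkene. It reasoned that the methyl groups on C5 and the loss of the dipole's linearity should push the barrier back up. Bond formation was expected to be only partly advanced at the saddle point, and the forecaster concluded that the transition state should be early.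

In the calculation the saddle point has a single imaginary frequency of 373i cm-1, and the path has a single stage. On the orbital side, partner A has the HOMO of partner A at -5.7 eV at B3LYP-D3(BJ)/def2-SVP and partner B has the LUMO of partner B at -1.6 eV at B3LYP-D3(BJ)/def2-SVP. Between the two partners, the gap from the HOMO of partner B to the LUMO of partner A at B3LYP-D3(BJ)/def2-SVP, 6.6 eV, is larger than the gap from the HOMO of partner A to the LUMO of partner B at B3LYP-D3(BJ)/def2-SVP, 4.1 eV.

For the energies, what follows is electronic energy at PBE0-D3(BJ)/def2-TZVP on geometries from B3LYP-D3(BJ)/def2-SVP in the gas phase wherever nothing else is named, with each barrier counted from the separated molecules. The climb to the saddle point splits by partner: the 17.1 kcal/mol of electronic energy to distort partner A, the 11.0 kcal/mol of electronic energy to distort partner B and the electronic interaction energy of -25.3 kcal/mol between them add up to the barrier of 2.8 kcal/mol in electronic energy above the separated molecules at B3LYP-D3(BJ)/def2-SVP in the gas phase. For the step as a whole the calculation arrives at a barrier of 3.1 kcal/mol in electronic energy above the separated molecules at PBE0-D3(BJ)/def2-TZVP//B3LYP-D3(BJ)/def2-SVP in the gas phase. The blind forecast of 13.0 kcal/mol for the barrier in electronic energy above the separated molecules at PBE0-D3(BJ)/def2-TZVP//B3LYP-D3(BJ)/def2-SVP in the gas phase lies 9.9 kcal/mol over the calculated value. The step closes with a reaction energy in electronic energy between the separate, relaxed molecules of the two sides at PBE0-D3(BJ)/def2-TZVP//B3LYP-D3(BJ)/def2-SVP in the gas phase that comes to -44.0 kcal/mol.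

Next come the forming bonds. The optimised saddle point has a C8-C1 distance of 2.27 Å at the transition state. The forecast of 2.18 Å for C8-C1 is 0.09 Å shorter than the calculated value and counts as a hit. The other forming bond stands at an S9-C5 distance of 2.55 Å. The forecast of 2.55 Å for S9-C5 is exactly the calculated value and counts as a hit. The finished ring has a C8-C1 distance of 1.53 Å at the product end of the path and an S9-C5 distance of 1.88 Å.

Bond orders are Wiberg bond orders in the IAO basis and charges are IAO charges, at B3LYP-D3(BJ)/def2-SVP. The forming bonds carry a C8-C1 bond order of 0.27 at the transition state and an S9-C5 bond order of 0.35. On the old multiple bonds the values are a C8-N2 bond order of 2.21 and a C1-C5 bond order of 1.43. C8-C1 has covered 28% of the way to its product bond order, and S9-C5 has covered 38% of the way to its product bond order. The two forming bonds have made 33% of their change in bond order on average. The blind forecast that the transition state would be early holds: this is an early transition state.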